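On the board we have two separate molecules on the reactant side of `N#CC[N:1]=[N+:6]=[N-:7].CC(=O)N(C)[CH:3]=[CH2:4]>>CC(=O)N(C)[C@@H:3]1[N:1](CC#N)[N:6]=[N:7][CH2:4]1`. To name them, partner A is `N#CC[N:1]=[N+:6]=[N-:7]`, which bears N1, N6 and N7, and partner B is `[CH2:4]=[CH:3]N(C)C(C)=O`, which bears C3 and C4. The azide group of partner A hangs on a methylene that also carries a cyano group; the vinyl group of partner B sits on the nitrogen of an N-methyl acetamide. Two new bonds, N1-C3 and N7-C4, form and close a five-membered ring. For the starting point, at the reactant end of the path the two partners lie side by side in one complex.

In e, and in the order reactant end of the path, transition state, product end, the labelled atoms bear these IAO charges, at B3LYP-D3(BJ)/def2-SVP: N1 -0.28, -0.25, -0.12; N6 0.33, 0.16, -0.03; N7 -0.16, -0.16, -0.19; C3 -0.04, 0.01, 0.05; C4 -0.36, -0.32, -0.19.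

N6 is the middle nitrogen of the azide group, drawn with a formal positive charge between N1 and N7, and on the way to the transition state N6 has become more negative by 0.17 e: the largest such shift among the labelled atoms. The larger part of the shift in charge on the labelled atoms takes place after the transition state.

Again reactant end, transition state, product end of the path: the Wiberg orders (IAO basis, at B3LYP-D3(BJ)/def2-SVP) of the bonds that change: N1-C3 0.00, 0.25, 0.94; N7-C4 0.00, 0.42, 0.99; N1-N6 1.52, 1.38, 1.14; C3-C4 1.87, 1.46, 0.98; N6-N7 2.32, 2.06, 1.82.

N7 is the terminal nitrogen of the azide group and C4 the unsubstituted methylene end of the vinyl group; N1 is the azide nitrogen that carries the cyanomethyl group and C3 the vinyl carbon that carries the amide nitrogen. For these two new bonds we find that at the transition state N7-C4, which forms, has gone through 42% of its change in bond order, the most among the bonds that form or break, and N1-C3, which forms, through 27%, the least.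

The three azide nitrogens and the two vinyl carbons make up the ring of five reacting atoms at the transition state, and to reach its shape at the transition state partner A needs 24.3 kcal/mol of electronic energy and partner B 7.6 kcal/mol at B3LYP-D3(BJ)/def2-SVP in the gas phase: the larger part of the distortion is partner A's. Beside that cost the calculation places an electronic interaction energy of -25.4 kcal/mol between the two distorted partners at the transition state at B3LYP-D3(BJ)/def2-SVP in the gas phase. Reactant end of the path, transition state, product end: in that order, the sum of the Wiberg orders of the changing bonds that end at one atom: N6 (N1-N6 and N6-N7): 3.84, 3.44, 2.96, the transition state's neither the lowest nor the highest of the three by as much as 0.10. For the azide group meeting the vinyl group we arrive at a barrier of 13.8 kcal/mol in electronic energy above the separated molecules at ωB97M-V/def2-TZVP//B3LYP-D3(BJ)/def2-SVP in the gas phase.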